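Five reacting atoms form the ring at the saddle point of this step: `COC(=O)C[N:4]=[N+:7]=[N-:5].CC[C:1](C)=[CH2:3]>>CC[C@:1]1(C)[N:4](CC(=O)OC)[N:7]=[N:5][CH2:3]1`. The step drawn here, read from left to right, is a 1,3-dipolar cycloaddition of an azide to an alkene.

Reading along the azide, the three nitrogens are N4, N7 and N5, and N4 carries the methylene group that leads to the methyl ester. The alkene has two carbons to offer: C1, which bears a methyl and an ethyl group, and C3, its methylene end. Two bonds form, N4-C1 and N5-C3. C1-C3 drops to a single bond, and so does N4-N7. The saddle point and the minima on both sides were optimised at B3LYP-D3(BJ)/def2-SVP, and every other level below is a single point on those geometries.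

Anyone planning this ring closure has three plain questions. How high is the climb to that saddle point? How much does the number differ from level to level? And what does the whole step release once the ring stands?

Unless something else is named, barriers are counted from the separated molecules and given in electronic energy, in the gas phase, at B3LYP-D3(BJ)/def2-SVP. Within the geometry's own level there is one term to look at: at B3LYP-D3(BJ)/def2-SVP, in electronic energy, the D3(BJ) dispersion term lowers the barrier, counted from the separated molecules, by 8.9 kcal/mol. Now swap the method on the same structures: with B3LYP-D3(BJ)/def2-SVP as the reference, M06-2X/6-31G(d)//B3LYP-D3(BJ)/def2-SVP gives a barrier, counted from the separated molecules, that is 4.1 kcal/mol higher, in electronic energy in the gas phase. The remaining two levels share one basis set. For the first of the pair, with B3LYP-D3(BJ)/def2-SVP as the reference, ωB97M-V/def2-TZVP//B3LYP-D3(BJ)/def2-SVP gives a barrier, counted from the separated molecules, that is 6.8 kcal/mol higher, in electronic energy in the gas phase. For the second, with B3LYP-D3(BJ)/def2-SVP as the reference, ωB97X-D/def2-TZVP//B3LYP-D3(BJ)/def2-SVP gives a barrier, counted from the separated molecules, that is 8.6 kcal/mol higher, in electronic energy in the gas phase.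

Now the barriers themselves, in the same order of levels. Level after level on the same structures (the saddle point and the minima on both sides, from B3LYP-D3(BJ)/def2-SVP), the barrier in electronic energy above the separated molecules in the gas phase reads 13.1 kcal/mol at B3LYP-D3(BJ)/def2-SVP, 22.0 kcal/mol at B3LYP/def2-SVP, 17.2 kcal/mol at M06-2X/6-31G(d), 19.9 kcal/mol at ωB97M-V/def2-TZVP and 21.7 kcal/mol at ωB97X-D/def2-TZVP.

The other end of the step is the closed ring, set against the azide and the alkene apart. Here the calculation arrives at a reaction energy that comes to -29.2 kcal/mol in electronic energy between the separate, relaxed molecules of the two sides at B3LYP-D3(BJ)/def2-SVP in the gas phase. The same step carries a reaction energy that comes to -19.8 kcal/mol in electronic energy between the separate, relaxed molecules of the two sides at B3LYP/def2-SVP//B3LYP-D3(BJ)/def2-SVP in the gas phase. Then comes a reaction energy that comes to -35.5 kcal/mol in electronic energy between the separate, relaxed molecules of the two sides at M06-2X/6-31G(d)//B3LYP-D3(BJ)/def2-SVP in the gas phase. Next stands a reaction energy that comes to -31.1 kcal/mol in electronic energy between the separate, relaxed molecules of the two sides at ωB97M-V/def2-TZVP//B3LYP-D3(BJ)/def2-SVP in the gas phase. The last of the five is a reaction energy that comes to -28.9 kcal/mol in electronic energy between the separate, relaxed molecules of the two sides at ωB97X-D/def2-TZVP//B3LYP-D3(BJ)/def2-SVP in the gas phase.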